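Read as drawn, `C[C:6]1=[C:7](c2ccc(Cl)cc2)[N:9](C)[C:5](=[O:4])[C:8]1=O>>C[C:6](/[C:7](c1ccc(Cl)cc1)=[N:9]/C)=[C:8]=O.[C-:5]#[O+:4]` places a methyl group on C6, a para-chlorophenyl group on C7 and a methyl group on N9, with O4 double-bonded to C5 and an unlabelled carbonyl oxygen on C8. The step drawn here, read from left to right, is a loss of carbon monoxide from a pyrrole-2,3-dione to an imidoylketene. The reactant `C[C:6]1=[C:7](c2ccc(Cl)cc2)[N:9](C)[C:5](=[O:4])[C:8]1=O` holds a ring of five atoms in the sequence N9, C5, C8, C6, C7, closed by the bond from C7 back to N9. Within this ring, C6-C7 is the one double bond, drawn between the carbon bearing the methyl group and the carbon bearing the aryl group. The two carbonyl carbons, C5 and C8, are bonded to each other and form an adjacent pair in the ring. N9 has three carbon neighbours: C5, C7 and its methyl carbon. C5 has three neighbours as well: N9, C8 and O4. Two bonds break in this step, N9-C5 and C5-C8, and both lie at C5. The five-membered ring is thereby opened at two of its bonds. C5 remains bonded to O4 alone, and C5-O4 rises to a triple bond in the second product, `[C-:5]#[O+:4]`, carbon monoxide, with a formal negative charge on C5 and a formal positive charge on O4. The other product, `C/[N:9]=[C:7](/[C:6](C)=[C:8]=O)c1ccc(Cl)cc1`, is an open chain with the sequence N9, C7, C6, C8. In it, N9-C7 rises to a double bond, and N9 is now an imine nitrogen bearing its methyl group. C6-C7 drops to a single bond. C8-C6 rises to a double bond, and C8 now has two double bonds, one to C6 and one to its oxygen, as the ketene unit. C6 retains its methyl group and C7 its aryl group. In this class one molecule passes through the saddle point; level, geometries and harmonic frequencies: B3LYP-D3(BJ)/def2-SVP; an ideal gas, 298.15 K, 1 atm; barriers count from the reactant at its lowest located minimum. A Gibbs free energy of activation adds to the electronic barrier the changes in zero-point energy, thermal enthalpy and, times minus the temperature, entropy. 50.5 kcal/mol in electronic energy, 45.6 kcal/mol in free energy: a correction of -4.9 kcal/mol. One molecule keeps its translation and nearly all its rotation: the entropy term alone comes to -2.2 kcal/mol. Four in five of 176 counted reactions of the class show a correction from -5.5 kcal/mol to -4.2 kcal/mol, median -4.8 kcal/mol; here it lies inside that range. A margin of 0.7 kcal/mol around the electronic barrier less 4.8 kcal/mol took in at least four in five of these reactions: keep it for a further reaction. Here: 50.5 kcal/mol less 4.8 kcal/mol leaves 45.7 kcal/mol, against 45.6 kcal/mol computed: 0.1 kcal/mol apart, inside the margin.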